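The groups on and next to the reacting atoms can be read straight from the reaction as drawn, `O=[N+]([O-])c1cc[c:8]([O:1]/[CH:4]=[N:3]/c2ccccc2)cc1>>O=[N+]([O-])c1cc[c:8]([N:3](c2ccccc2)[CH:4]=[O:1])cc1`. In the reactant, C8 is a carbon of a benzene ring, and the nitro group stands on the ring carbon para to it, while the two ring carbons ortho to C8 each bear a hydrogen. O1 links this ring to C4. C4 carries one hydrogen and no other substituent. N3 carries an unsubstituted phenyl group and has two bonded neighbours in all, C4 and the attached carbon of that phenyl group. The formal charges of both structures stand in the nitro group alone; C8, O1, C4 and N3 carry none as drawn. As drawn, from left to right, this step is a Chapman rearrangement.

One molecule goes in and one comes out, and both hold the same atoms. O1 and N3 are each bonded to C4 on both sides of the reaction, so the nitro-bearing ring moves between two atoms that share a neighbour, from oxygen to nitrogen. One bond forms and one breaks. The new bond is C8-N3, and C8-O1 breaks. In the same step, O1-C4 rises to a double bond and C4-N3 drops to a single bond. The carbon-nitrogen double bond of the reactant thus gives way to the carbon-oxygen double bond of the product. The product is a formamide: O1 is now a carbonyl oxygen bonded to C4 alone, and C4 keeps its hydrogen. N3 now has three bonded neighbours: C4, C8 and the attached carbon of the phenyl group. The nitro group stays on its ring carbon, para to C8, so that ring now stands on nitrogen. The phenyl group stays on N3, and neither it nor the nitro group holds a bond that changes.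

At B3LYP-D3(BJ)/def2-SVP in the gas phase: electronic energies, counted from the minimum at the reactant end of the path; a bond's progress is the share made of its change in Wiberg bond order between the path's two ends. This step's barrier is 40.7 kcal/mol and its reaction energy -18.0 kcal/mol. The saddle point has C8-N3 at 1.79 Å (bond order 0.54) and C8-O1 at 1.67 Å (bond order 0.61). At the saddle point the two forming and breaking bonds have come 45% of their way on the mean; its class, 111 steps computed alike, has a median of 46%, with eight of ten from 45% to 47%: this step lies at the lower edge of that span, within a point of its end. Cut in two at their median reaction energy, -18.7 kcal/mol, these steps stand so: the more downhill half has its saddle points at a median of 46%, the other half at 46%: within a point of each other: in this class the two halves do not part; this step is of the less downhill half. Its class beside two others computed alike, in the order of their median reaction energies; each gives that median and the median of how far the bonds have come at the saddle points: 39 steps of the kind a gas-phase shift of a hydrogen from oxygen to silicon within the Lewis adduct of a silylene with a single water or alcohol molecule, the second half of the insertion into the O-H bond: -55.9 kcal/mol, 60%; this step's own class, 111 steps: -18.7 kcal/mol, 46%; 75 steps of the kind a 1,3-shift of a silyl group from nitrogen to oxygen: +4.7 kcal/mol, 50%. A next step of this step's class has one point to allow for around the class's median: eight of ten or more of its steps keep within that.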